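In `CCO[C@@:1]1(C)[CH:8]=[CH:4][S:9]1>>CCO/[C:1](C)=[CH:8]/[CH:4]=[S:9]` an ethoxy group and a methyl group sit on C1, the ring carbon bonded to S9, and C8 and C4 each carry one hydrogen. The step drawn here, read from left to right, is a four-electron ring opening of a 2H-thiete. The reactant is a four-membered ring that contains one sulfur atom. Its double bond lies between C8 and C4, and C1 is a stereocentre of the configuration drawn. The product is an open-chain thioaldehyde with S9 as its terminal atom. S9-C1 breaks and the ring opens; no pair of atoms that stand apart in the reactant becomes bonded. C4-C8 drops to a single bond. C8-C1 rises to a double bond, and S9-C4 rises to a double bond. On the product side C1 is an alkene carbon and no longer a stereocentre, and the ethoxy group is drawn trans to C4 across the C8-C1 double bond. The class is one in which one molecule becomes another; energies, geometries and harmonic frequencies alike come from B3LYP-D3(BJ)/def2-SVP, gas phase; the two reaction energies told here are taken between the reactant and the product, each at its lowest located minimum, as the product side's energy less the reactant side's; free energies are for ideal gases at 298.15 K, each species at 1 atm. This step has an electronic reaction energy of -16.0 kcal/mol; in free energy it stands at -16.5 kcal/mol: a correction of -0.5 kcal/mol. By itself the entropy term is -1.3 kcal/mol: no molecule is gained or lost, so little free motion is traded for vibration or back; the rest of the correction, +0.8 kcal/mol, is zero-point energy and thermal enthalpy. Whatever the class, over 14,077 computed steps in which one molecule becomes another, the largest with 26 non-hydrogen atoms, the middle one of the corrections is 0.0 kcal/mol; four in five stay between -1.7 kcal/mol and +2.8 kcal/mol; a step of an unknown class can go by its electronic reaction energy alone, give or take 2.8 kcal/mol. Among 52 counted steps of this class the median correction is -0.9 kcal/mol; -1.5 kcal/mol to -0.2 kcal/mol holds four in five; this step lies inside that range. On a further step of the class the estimate of the reaction energy in free energy is its electronic reaction energy less 0.9 kcal/mol, give or take 0.7 kcal/mol (how far that range reaches from its median); such a margin covers the correction alone and says nothing of how accurate either reaction energy is. Worked on this step, the rule by the count of molecules keeps -16.0 kcal/mol; computed: -16.5 kcal/mol; 0.5 kcal/mol apart, inside the count's margin of 2.8 kcal/mol. The class's rule on this step: -16.0 kcal/mol less 0.9 kcal/mol gives -16.9 kcal/mol, 0.4 kcal/mol from the computed -16.5 kcal/mol, inside the class's margin of 0.7 kcal/mol; the nearer estimate is the class's.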